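`COC[C:8](/[CH:7]=[CH:5]\[CH:4]=[CH2:1])=[C:2]=O`

As drawn, the reactant carries a methoxymethyl group on C8, the carbon bonded to the ketene carbon C2, and C2 bears the oxygen of the ketene. At the other end of the conjugated chain, C1 is an unsubstituted methylene. The step under discussion is `COC[C:8](/[CH:7]=[CH:5]\[CH:4]=[CH2:1])=[C:2]=O>>COC[C:8]1=[CH:7][CH:5]=[CH:4][CH2:1][C:2]1=O`. The product holds a six-membered ring. In the drawn structures C2-C1 forms as a new bond, C8-C7 and C5-C4 rise to double bonds, and C2-C8, C7-C5 and C4-C1 drop to single bonds. The step drawn here, read from left to right, is a six-electron ring closure of a dienylketene to a cyclohexa-2,4-dienone.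

The forecaster reasoned that the electron-poor central ketene carbon C2 could engage the diene end with very little distortion, so that the barrier should be low. It reasoned that the methoxymethyl group on C8 would shift that barrier only marginally. The forecaster judged the closure to be strongly downhill, since a cumulated ketene would give way to a conjugated ketone and a full carbon-carbon sigma bond would be gained for one pi bond lost.

Unless something else is named, an energy here is an electronic energy at ωB97M-V/def2-TZVP on geometries from B3LYP-D3(BJ)/def2-SVP in the gas phase, and a barrier is counted from the reactant at its lowest located minimum. The calculation gives the closure a barrier in electronic energy above the reactant at its lowest located minimum at ωB97M-V/def2-TZVP//B3LYP-D3(BJ)/def2-SVP in the gas phase that comes to 11.2 kcal/mol. The blind forecast of 12.0 kcal/mol for the barrier in electronic energy above the reactant at its lowest located minimum at ωB97M-V/def2-TZVP//B3LYP-D3(BJ)/def2-SVP in the gas phase came out 0.8 kcal/mol too high, which counts as a hit.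

One and the same saddle point can be quoted in several kinds of energy, and each kind yields its own barrier. Zero-point vibrations come in next, and the saddle point then carries a barrier in electronic energy with zero-point energy above the reactant at its lowest located minimum at ωB97M-V/def2-TZVP//B3LYP-D3(BJ)/def2-SVP in the gas phase that comes to 11.0 kcal/mol. The series continues with a barrier in enthalpy above the reactant at its lowest located minimum at ωB97M-V/def2-TZVP//B3LYP-D3(BJ)/def2-SVP in the gas phase that comes to 10.2 kcal/mol.

The free energy of activation is the difference in Gibbs free energy between the saddle point and the reactant, the quantity that enters a rate expression. For this closure the harmonic treatment yields a barrier in free energy (harmonic, 1 atm) above the reactant at its lowest located minimum at ωB97M-V/def2-TZVP//B3LYP-D3(BJ)/def2-SVP in the gas phase that comes to 13.0 kcal/mol. The treatment of low modes provides a further entry, a barrier in free energy (low modes after Grimme, 1 atm) above the reactant at its lowest located minimum at ωB97M-V/def2-TZVP//B3LYP-D3(BJ)/def2-SVP in the gas phase that comes to 12.4 kcal/mol. A change of standard state applied to the harmonic entry leads to a barrier in free energy (harmonic, 1 M) above the reactant at its lowest located minimum at ωB97M-V/def2-TZVP//B3LYP-D3(BJ)/def2-SVP in the gas phase that comes to 13.0 kcal/mol. With both changes in place, the closure shows a barrier in free energy (low modes after Grimme, 1 M) above the reactant at its lowest located minimum at ωB97M-V/def2-TZVP//B3LYP-D3(BJ)/def2-SVP in the gas phase that comes to 12.4 kcal/mol.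

There remains the place where the step leads. The closure ends in the ring ketone, with a reaction energy in electronic energy between the minima at the two ends of the path at ωB97M-V/def2-TZVP//B3LYP-D3(BJ)/def2-SVP in the gas phase that comes to -31.7 kcal/mol. A second figure for this pair of structures is a reaction energy in electronic energy between the minima at the two ends of the path at B3LYP-D3(BJ)/def2-SVP in the gas phase that comes to -31.8 kcal/mol. The third figure is a reaction energy in electronic energy between the separate, relaxed molecules of the two sides at ωB97M-V/def2-TZVP//B3LYP-D3(BJ)/def2-SVP in the gas phase that comes to -30.4 kcal/mol. The blind forecast of -26.0 kcal/mol for the reaction energy in electronic energy between the separate, relaxed molecules of the two sides at ωB97M-V/def2-TZVP//B3LYP-D3(BJ)/def2-SVP in the gas phase came out 4.4 kcal/mol too high.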